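`C[N+:10](=[CH2:1])[CH-:6]/[CH:8]=[C:9](/c1cccnc1)[CH3:5]`

H5-C1 has to be made and H5-C5 has to be broken in this reaction: `C[N+:10](=[CH2:1])[CH-:6]/[CH:8]=[C:9](/c1cccnc1)[CH3:5]>>C[N:10]([CH3:1])/[CH:6]=[CH:8]\[C:9](c1cccnc1)=[CH2:5]`. As drawn, from left to right, this step is a [1,6] shift of hydrogen from a methyl group, cis to the dipole on the far carbon of the vinyl group, to the methylene end of a vinyl azomethine ylide, giving an N-methyl-1-aminodiene.

What do you have on the left? You have a vinyl azomethine ylide. N10 carries the formal positive charge, a methyl group, a double bond to C1 and a single bond to C6. C6 carries the formal negative charge and one hydrogen. From C6 you go along a single bond to C8, and C8 has a double bond to C9. C9 bears a pyridine ring and the methyl group C5, and H5 is one of the three hydrogens on C5.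

And on the right? You have a neutral diene with no formal charges. H5 passes from C5 to C1, and C1 is now a methyl group on N10, next to the methyl group that N10 already had. Now look at the skeleton, atom by atom. N10-C1 drops to a single bond. C8-C6 rises to a double bond, which puts the amine nitrogen N10 directly on the diene. C9-C8 drops to a single bond. C5-C9 rises to a double bond, and C5 is left as a methylene end with two hydrogens.

Each reaction energy is taken between the reactant and the product, each at its lowest located minimum; electronic energies in the gas phase are used throughout; the geometries come from B3LYP-D3(BJ)/def2-SVP and stay the same at both levels. At B3LYP-D3(BJ)/def2-SVP this step's reaction energy is -18.1 kcal/mol; at ωB97M-V/def2-TZVP it is -24.0 kcal/mol; that is a shift of -5.9 kcal/mol. Within the class, over 127 counted steps, shifts run from -5.7 kcal/mol to -3.3 kcal/mol in eight cases of ten, with a median of -4.5 kcal/mol; this step is among those counted and lies under that span. On a further step of the class, take 4.5 kcal/mol off its reaction energy at B3LYP-D3(BJ)/def2-SVP to estimate the one at ωB97M-V/def2-TZVP, with a margin of 1.2 kcal/mol, that span's farthest reach from its median; what the margin covers is the shift's spread among the counted steps, not the error of either level. On this step: -18.1 kcal/mol less 4.5 kcal/mol gives -22.6 kcal/mol; at ωB97M-V/def2-TZVP the calculation gives -24.0 kcal/mol; the two values lie 1.4 kcal/mol apart, outside the margin; without the median shift the two values lie 5.9 kcal/mol apart.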